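I start with the bonds that have to be made and broken in `C[C:9]#[N+:8][N-:3][C:5](c1ccccc1F)=[O:4]>>C[c:9]1[n:8][n:3][c:5](-c2ccccc2F)[o:4]1`. C9-O4 has to form. As drawn, from left to right, this step is a ring closure of an N-acyl nitrile imine to a 1,3,4-oxadiazole.

I read the left side. C9 carries a methyl group and a triple bond to N8. N8 has a formal positive charge. N3, next to it, has a formal negative charge. N3 is joined to C5. C5 holds O4 by a double bond and carries the fluorophenyl ring. The fluorine stands on the ring carbon next to the one bonded to C5. So the chain runs C9, N8, N3, C5, O4, and its two ends are the atoms of the new bond.

Now the right side. The product holds a five-membered ring. O4 stands between C5 and C9 in it. N8 and N3 lie side by side and carry no formal charge. The methyl group stays on C9, and the fluorophenyl ring stays on C5. C5-O4 drops to a single bond. N3-C5 rises to a double bond. C9-N8 is drawn triple on the left and double in the ring. That is my list of bonds, and I commit to it.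

I go on to the path, and I fix the terms for it. The bond orders are of Wiberg's kind, in the IAO basis. Barriers are counted from the minimum at the reactant end of the path; unless something else is named they are given in electronic energy, in the gas phase, at B3LYP-D3(BJ)/def2-SVP.

Where does the transition state lie? The transition state comes at 25% of the stretch of the path in which the bonds change. How far has the bond change come there? Judged by how far the bond change has come at the transition state, 15% (under 40% early, over 60% late), the transition state is early; the per cent of the stretch says where it lies on the way, which is another measure. The bond to watch is C9-O4. At 25% of the stretch of the path in which the bonds change the electronic energy at B3LYP-D3(BJ)/def2-SVP in the gas phase is 6.3 kcal/mol above the minimum at the reactant end of the path, with C9-O4 at 2.32 Å (bond order 0.21).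

How high is the barrier? The calculation puts the climb at a barrier of 6.3 kcal/mol in electronic energy above the minimum at the reactant end of the path at B3LYP-D3(BJ)/def2-SVP in the gas phase. Beside it stands a barrier of 4.4 kcal/mol in electronic energy above the minimum at the reactant end of the path at ωB97M-V/def2-TZVP//B3LYP-D3(BJ)/def2-SVP in the gas phase.

At what point does C9-O4 reach half of its change? C9-O4 reaches half of its change at 61% of the stretch of the path in which the bonds change.

I look at C9-O4 once more. At 100% of the stretch of the path in which the bonds change the electronic energy at B3LYP-D3(BJ)/def2-SVP in the gas phase is 24.6 kcal/mol below the minimum at the reactant end of the path, with C9-O4 at 1.44 Å (bond order 1.02). The point at 100% of that stretch is not the path's end: its energy stands 9.1 kcal/mol above the minimum at the product end of the path. The step has a reaction energy of -33.7 kcal/mol in electronic energy between the minima at the two ends of the path at B3LYP-D3(BJ)/def2-SVP in the gas phase. This step's reaction energy is better taken from ωB97M-V/def2-TZVP, which on the same geometries gives -42.0 kcal/mol.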